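Notes to self on `C/[CH:6]=[CH:1]/C(F)(F)F.C[C:7](=[O:4])[O:10][OH:9]>>C[C@@H:6]1[C@@H:1](C(F)(F)F)[O:9]1.C[C:7]([OH:4])=[O:10]`: C6-O9, C1-O9 and H9-O4 form, O9-H9 and O9-O10 break. As drawn, from left to right, this step is an epoxidation of an alkene by a peracid (the Prilezhaev reaction).

Partners as drawn. The alkene is `C/[CH:6]=[CH:1]/C(F)(F)F`, a trans double bond between C6 and C1. C6 bears a methyl group and one hydrogen; C1 bears the trifluoromethyl group and one hydrogen. The peracid is `C[C:7](=[O:4])[O:10][OH:9]`, peracetic acid. Its chain runs from the methyl group to C7, which is doubly bonded to O4 and singly bonded to O10; O10 is joined to O9, and O9 carries H9.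

Now the changes, one side at a time. O9 is the oxygen that gets handed over: it parts from O10, gives up H9 and ends up bonded to both alkene carbons. C6-C1 drops to a single bond. On the peracid side, H9 lands on O4, C7-O4 drops to a single bond and O10-C7 rises to a double bond. So the two oxygens on C7 swap roles: O4 starts as the carbonyl oxygen and ends as the hydroxyl oxygen, and O10 goes the other way. No bond to either methyl group or to the trifluoromethyl group changes.

What is new in `C[C@H:6]1[O:9][C@@H:1]1C(F)(F)F` is the three-membered ring of C6, C1 and O9, an epoxide with both ring carbons drawn as stereocentres. The other product, `CC(=O)O`, is acetic acid.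

Both barriers are electronic energies in the gas phase, counted from the separated molecules, on geometries from B3LYP-D3(BJ)/def2-SVP. 15.7 kcal/mol at B3LYP-D3(BJ)/def2-SVP, 18.1 kcal/mol at B3LYP-D3(BJ)/def2-TZVP: this step's barrier moves by +2.4 kcal/mol between the two. In its class, 149 steps computed alike, the same change comes to +1.9 kcal/mol in the median and to between +0.8 kcal/mol and +3.1 kcal/mol in eight of ten: this step lies inside that span. Add the class's median to a barrier at B3LYP-D3(BJ)/def2-SVP: in eight of ten or more of these steps the sum lay within 1.2 kcal/mol of the barrier at B3LYP-D3(BJ)/def2-TZVP; on a next step of the class allow for as much. On this step itself 15.7 kcal/mol with the median added gives 17.6 kcal/mol, 0.5 kcal/mol from the 18.1 kcal/mol at B3LYP-D3(BJ)/def2-TZVP: within that allowance.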